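Take this reaction, `N#C[C:7]([CH:1]=[CH2:6])=[CH2:4].C[C:2](c1ccccc1)=[S:5]>>C[C@:2]1(c2ccccc2)[CH2:4][C:7](C#N)=[CH:1][CH2:6][S:5]1`, and ask yourself: which bonds have to be made between C4, C2, C6 and S5, and which have to go? As drawn, from left to right, this step is a hetero-Diels-Alder reaction of a diene with a thiocarbonyl compound.

Start on the left. What do you have there? One molecule is a chain of four carbons, C4, C7, C1 and C6, with a double bond C4-C7 at one end, a double bond C1-C6 at the other, and a single bond C7-C1 between them. C4 and C6 are methylene ends, C1 carries one hydrogen, and C7 carries the cyano group. And the partner? Its carbon C2 is joined to sulfur S5 by a double bond, and C2 also carries a methyl group and a phenyl ring.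

Now look at the right side, `C[C@:2]1(c2ccccc2)[CH2:4][C:7](C#N)=[CH:1][CH2:6][S:5]1`. What is new? C4-C2 forms, joining a methylene end of the diene to the carbon of the partner. C6-S5 forms, joining the other methylene end to sulfur. What is gone? No two atoms part company here; what changes is the double bonds. C4-C7 drops to a single bond, C1-C6 drops to a single bond, and C2-S5 drops to a single bond, while C7-C1 rises to a double bond. You now have a six-membered ring running S5, C2, C4, C7, C1, C6. What does C2 hold in the product? It has four different neighbours, the methyl group, the phenyl ring, C4 and S5, and it is drawn with one defined configuration.

The two levels differ in how the energy is computed, not in the structures: the geometries are those of B3LYP-D3(BJ)/def2-SVP; the energies are electronic, in the gas phase; a reaction energy is the difference between the separate, relaxed molecules of the two sides. For this step the calculation gives a reaction energy of -38.0 kcal/mol at M06-2X/def2-TZVP and of -40.5 kcal/mol at ωB97M-V/def2-TZVP; that is a shift of -2.5 kcal/mol. For this class (160 counted steps), the median shift is -2.8 kcal/mol, with eight of ten between -4.3 kcal/mol and -1.4 kcal/mol; this step is among those counted and lies inside that span. As to a further step of the class, the estimate of the reaction energy at ωB97M-V/def2-TZVP is the value at M06-2X/def2-TZVP less 2.8 kcal/mol, allowing 1.5 kcal/mol (how far that span reaches from its median); what the margin covers is the shift's spread among the counted steps, not the error of either level; a margin of more than half the median (1.5 kcal/mol on 2.8 kcal/mol) leaves the sign of the shift settled in eight cases of ten and its size open between -4.3 kcal/mol and -1.4 kcal/mol: what carries over is which way, not how far. Applied to this step, the rule turns -38.0 kcal/mol into -40.8 kcal/mol (less 2.8 kcal/mol); at ωB97M-V/def2-TZVP the calculation gives -40.5 kcal/mol, a gap of 0.3 kcal/mol, inside the margin; without the median shift the two values lie 2.5 kcal/mol apart.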